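Start with the ring of atoms in which the bonds change, and read it off the reaction as drawn: `C/[N+:3]([O-:1])=[N:4]/C(F)(F)F.CO[CH:6]=[CH2:2]>>CO[C@H:6]1[N:4](C(F)(F)F)[N:3](C)[O:1][CH2:2]1`. What does that ring contain? Five atoms, O1, N3, N4, C6 and C2, and they form this ring at the saddle point, the endo transition state of the step.

Take the left-hand partner, `C/[N+:3]([O-:1])=[N:4]/C(F)(F)F`. N3 carries a methyl group, the oxygen O1 and a formal positive charge. O1 carries a formal negative charge. N3 is double-bonded to N4, and N4 carries the trifluoromethyl group. Now the right-hand partner, `[CH2:2]=[CH:6]OC`. C6 carries a methoxy group and one hydrogen, C2 is a methylene end, and the two carbons share a double bond.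

Which end of one partner meets which end of the other? Read the product, `CO[C@@H:6]1[CH2:2][O:1][N:3](C)[N:4]1C(F)(F)F`. N4 is bonded to C6, the carbon with the methoxy group, and O1 is bonded to C2. Two bonds form in this step, N4-C6 and O1-C2. C6-C2 drops to a single bond, and so does N4-N3.

What becomes of the formal charges? The product shows none. N3 has three single bonds, to its methyl group, to O1 and to N4. N4 also has three, to the trifluoromethyl group, to N3 and to C6. The drawn product is a ring of five members, running C6, N4, N3, O1, C2 and back to C6, and C6 is a stereocentre. The methoxy group and the trifluoromethyl group stand on neighbouring ring atoms, with the methyl group on the next atom along. All three groups come through with their own bonds as drawn.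

How high is the pass that leads through the ring of reacting atoms?

No structure was relaxed in a solvent: each number there rests on single points at the gas-phase geometries and is set against the gas phase; energies are electronic, at B3LYP-D3(BJ)/def2-SVP, the barrier counted from the complex of the two partners; 0.5 kcal/mol or less counts as about the same. For this step the calculation gives a barrier of 22.1 kcal/mol in the gas phase. With the conductor-like model, acetonitrile raises the barrier by 1.0 kcal/mol; toluene raises it by 0.6 kcal/mol. With SMD, acetonitrile raises the barrier by 0.6 kcal/mol; toluene raises it by 0.1 kcal/mol: the second counts as about the same as in the gas phase. For each solvent the two continuum models, the conductor-like one and SMD, give barriers within 0.5 kcal/mol of each other. The charges are IAO charges. The labelled atoms are the oxygen O1, the nitrogens N3 and N4 and the carbons C6 and C2, and at them N4-C6 and O1-C2 form and N4-N3 and C6-C2 drop to single bonds. The labelled atoms bear 0.37 e less charge, whatever its sign, at the transition state than at the reactant end of the path. In every 100 steps computed alike whose labelled atoms bear over 0.10 e less charge, signs aside, at the transition state, acetonitrile in the conductor-like model lowers the barrier in 31, raises it in 33 and leaves it about the same in 36: this step belongs to the 33 with the higher barrier; in SMD acetonitrile raises this step's barrier.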